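`C[c:2]1[n:10][n:6][cH:4][n:9][n:11]1.C[CH:3]=[CH2:1]>>C[C@:2]12[N:10]=[N:6][C@H:4]([N:9]=[N:11]1)[CH2:1][C@@H:3]2C`

`C[c:2]1[n:10][n:6][cH:4][n:9][n:11]1.C[Se][CH:3]=[CH2:1]>>C[Se][C@H:3]1[C@@:2]2(C)[N:10]=[N:6][C@H:4]([N:9]=[N:11]2)[CH2:1]1`

Read from left to right, both reactions drawn here are of one class: each is a Diels-Alder reaction of an azine with an alkene or allene.

The single change between the two structures lies on the alkene: the methyl member carries a methyl group on C3, where the methylseleno member carries a methylseleno group, joined to C3 through its selenium atom. The azine is the same in both, a methyltetrazine: a six-membered ring of four nitrogen atoms and two carbon atoms. Its C2 bears a methyl group and its C4 a hydrogen atom. The alkene partner is propene in the methyl member and methyl vinyl selenide in the methylseleno member, with C1 as the methylene end in each. Two bonds form in both reactions, C2-C3 and C4-C1, and no bond breaks as drawn. C3-C1 drops to a single bond, N10-N6 and N11-N9 each rise to a double bond, and C2-N10, C2-N11, N6-C4 and N9-C4 each drop to a single bond. The changed group thus sits directly on a reacting atom, C3, which gains a bond to C2. Each product is bicyclic, with C2 and C4 as bridgeheads joined by three bridges: N10-N6, N11-N9 and C3-C1.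

The geometries come from B3LYP-D3(BJ)/def2-SVP for both levels; the zero of both barriers is the separated molecules; at 1.0 kcal/mol or less a gap counts as too close to call; all barriers here are electronic energies in the gas phase.

At M06-2X/def2-TZVP one finds a barrier of 12.8 kcal/mol for the methyl member and of 14.1 kcal/mol for the methylseleno member: the methyl member has the lower barrier, by 1.3 kcal/mol.

The barriers at ωB97M-V/def2-TZVP are 13.7 kcal/mol for the methyl member and 14.7 kcal/mol for the methylseleno member: 1.0 kcal/mol apart, and so too close to call.

With the change of level the methyl member's barrier moves by +0.9 kcal/mol and the methylseleno member's by +0.6 kcal/mol; the gap, the methylseleno member's barrier less the methyl member's, goes from +1.3 kcal/mol to +1.0 kcal/mol: a move of 0.3 kcal/mol.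

With 319 pairs of 277 reactions of this class counted, a single barrier moves by a median of 0.4 kcal/mol, the gap of a pair by a median of 0.2 kcal/mol, signs left aside; eight of ten gaps stay within 0.5 kcal/mol; 208 of the pairs have a gap that is called at M06-2X/def2-TZVP: at ωB97M-V/def2-TZVP the order is kept in 192 of these, turned round in none and too close to call in 16; this pair is among those counted.

Turning to a further pair of the class, the gap at ωB97M-V/def2-TZVP is estimated as the gap at M06-2X/def2-TZVP, plus or minus 0.5 kcal/mol in eight cases of ten; a single barrier is another matter: its median move, 0.4 kcal/mol, is at least twice the gap's, 0.2 kcal/mol; how true either level is lies outside these numbers.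

This pair's own move of the gap, 0.3 kcal/mol, lies within the 0.5 kcal/mol that covers eight cases of ten; the pair's order, called at M06-2X/def2-TZVP, comes too close to call at ωB97M-V/def2-TZVP.

How often such an estimate holds was counted on some computed cases of the class; for further cases it may hold less often.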